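`CO[C@:4]12[CH:10]=[CH:7][C@H:2]([O:9][C:1]1=O)[CH:6]=[C:11]2C(F)(F)F>>CO[c:4]1[cH:10][cH:7][cH:2][cH:6][c:11]1C(F)(F)F.O=[C:1]=[O:9]`

`CO[C@@:4]12[CH:10]=[CH:7][C@@H:2]([O:9][C:1]1=O)[CH:6]=[C:11]2SC>>CO[c:4]1[cH:10][cH:7][cH:2][cH:6][c:11]1SC.O=[C:1]=[O:9]`

The pair shown is made of two reactions of a single class: from left to right as drawn, a retro-Diels-Alder loss of carbon dioxide from the bicyclic adduct of a 2-pyrone and an alkyne each time.

Same in both: the skeleton and the labels, so the bond changes need telling only once. The left-hand side of each reaction is one bicyclic molecule, a six-membered carbon ring spanned by a two-atom bridge. In labels: C4 and C2 are the bridgeheads, C1 and O9 form the bridge, C1 carries a carbonyl oxygen, and C4 carries a methoxy group. The right-hand side is two molecules: a benzene ring made of C4, C10, C7, C2, C6 and C11, and carbon dioxide made of C1, O9 and the carbonyl oxygen.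

Two bonds break: C4-C1 and C2-O9. No pair of atoms is newly joined. O9-C1 rises to a double bond. C4-C10, C4-C11, C7-C2 and C2-C6 are single on the left-hand side and benzene ring bonds on the right-hand side, and the drawn double bonds C10-C7 and C11-C6 become benzene ring bonds too.

The one changed group is the one on C11: trifluoromethyl in the trifluoromethyl member, methylthio in the methylthio member. On the left-hand side, C11 is bonded directly to C4, so the group sits next to C4, an atom that loses a bond, and C6 stands between C11 and C2. C11 is also an atom of C4-C11 and C11-C6. On the right-hand side, the group is on the benzene ring at C11, next to the methoxy-bearing C4.

In the solvent model no structure is relaxed again: reactants and products stand as optimised in the gas phase; both reaction energies are defined alike: the difference between the separate, relaxed molecules of the two sides, with the left-hand side subtracted; only the medium changes; the reaction energies stay electronic and at B3LYP-D3(BJ)/def2-SVP; reaction energies are ranked with their signs, the more negative being the lower, and not ranked at 1.0 kcal/mol or less apart.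

Taken in the gas phase, the reaction energy is -55.0 kcal/mol in the trifluoromethyl member's case and -50.1 kcal/mol in the methylthio member's: a difference of 4.9 kcal/mol, and the trifluoromethyl member lies lower.

The reaction energies in a conductor-like polarizable continuum model of acetonitrile are -52.8 kcal/mol (the trifluoromethyl member) and -48.3 kcal/mol (the methylthio member), so that the trifluoromethyl member lies 4.5 kcal/mol lower.

On paper, the methylthio member's reaction forwards and the trifluoromethyl member's backwards add up to an exchange, whose energy is the methylthio member's reaction energy less the trifluoromethyl member's.

From the gas phase to the conductor-like model of acetonitrile, +2.2 kcal/mol is the shift of the trifluoromethyl member's reaction energy and +1.8 kcal/mol that of the methylthio member's: the difference goes from +4.9 kcal/mol to +4.5 kcal/mol, a change of 0.4 kcal/mol.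

For 326 pairs from 245 reactions of the class, by size, reaction energies shift by 3.1 kcal/mol in the median and differences change by 0.3 kcal/mol; eight in ten differences change by no more than 0.5 kcal/mol; a lower member can be named in the gas phase in 247 pairs: in the conductor-like model of acetonitrile the same member is lower in 234, the other in none, and the call is too close in 13; this pair is part of that count.

If a further pair from the class is to be judged, the difference in the conductor-like model of acetonitrile can be put equal to the one in the gas phase, a rule that is off by 0.5 kcal/mol or less eight times out of ten; of the 247 ranked pairs the ranking survives in 234; for a single reaction energy the median shift is 3.1 kcal/mol, two times the difference's 0.3 kcal/mol or more; whether the continuum model is right in itself, these counts do not say.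

For this pair the rule is off by 0.4 kcal/mol, a miss within the 0.5 kcal/mol that covers eight pairs in ten; the trifluoromethyl member stays the lower member, in the gas phase and in the conductor-like model of acetonitrile.

How often such an estimate holds was counted on some computed cases of the class; for further cases it may hold less often.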